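How high is the barrier on each of the two ways in which `C=[N+]=[N-]` can add across the triple bond of `C#CCc1ccc(Cl)cc1`, and do those barriers separate the two ways?

In `[CH2:1]=[N+:3]=[N-:7]` the carbon C1 bears two hydrogens and is joined to the central nitrogen N3, which carries the formal plus charge; the end nitrogen N7 carries the formal minus charge. In the alkyne, drawn with its labels as `Clc1ccc(C[C:6]#[CH:5])cc1`, the terminal carbon C5 bears one hydrogen, while the internal carbon C6 bears a methylene group. That methylene links C6 to the chlorophenyl ring, and the chlorine stands para to it on the ring.

The two reacting ends of the dipole are C1 and N7, and the two reacting ends of the alkyne are C5 and C6. Two pairings exist. The path named substituted carbon at nitrogen is drawn `[CH2:1]=[N+:3]=[N-:7].Clc1ccc(C[C:6]#[CH:5])cc1>>Clc1ccc(C[C:6]2=[CH:5][CH2:1][N:3]=[N:7]2)cc1`: C1-C5 forms and N7-C6 forms, and the product is `Clc1ccc(CC2=CCN=N2)cc1`. The path named substituted carbon at carbon is drawn `[CH2:1]=[N+:3]=[N-:7].Clc1ccc(C[C:6]#[CH:5])cc1>>Clc1ccc(C[C:6]2=[CH:5][N:7]=[N:3][CH2:1]2)cc1`: C1-C6 forms and N7-C5 forms, and the product is `Clc1ccc(C[C:6]2=[CH:5][N:7]=[N:3][CH2:1]2)cc1`. Each path makes two new bonds and closes a five-membered ring of C1, N3, N7, C5 and C6, with a carbon-carbon double bond where the triple bond stood and a single bond where the C1-N3 double bond stood. In one product the benzyl-bearing carbon C6 is joined to N7; in the other it is joined to C1.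

The forecaster reasoned that C1 was the nucleophilic end of the dipole and that N7 was the quieter end. It reasoned that the methylene would insulate the chlorophenyl ring from the triple bond. The forecaster thought that C1 should seek the terminal carbon C5 with its larger orbital coefficient and free access. The forecaster argued that C1 would meet the benzylic methylene on approaching C6 and that this mismatch would raise the barrier. The forecaster expected that the substituted carbon at nitrogen path would have the lower barrier.

Unless the sentence names something else, read every energy as electronic energy at ωB97M-V/def2-TZVP on geometries from B3LYP-D3(BJ)/def2-SVP in the gas phase and every barrier as measured from the separated molecules. On the barriers, the blind forecast that the substituted carbon at nitrogen path would have the lower barrier does not hold: the barrier in electronic energy above the separated molecules at ωB97M-V/def2-TZVP//B3LYP-D3(BJ)/def2-SVP in the gas phase on the substituted carbon at nitrogen path, 16.6 kcal/mol, and that on the substituted carbon at carbon path, 16.7 kcal/mol, are about the same.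

Now each path in turn, up to its saddle point. By bond order is meant the Wiberg bond order in the IAO basis, by charge the IAO charge, at B3LYP-D3(BJ)/def2-SVP. At each saddle point the reacting atoms form a ring of five atoms. The optimised structure on the path with C1-C5 has lengths of 2.22 Å for C1-C5 and 2.38 Å for N7-C6 at the transition state of the substituted carbon at nitrogen path. Its rival has lengths of 2.24 Å for C1-C6 and 2.33 Å for N7-C5 at the transition state of the substituted carbon at carbon path.

The alkyne carbons come next. The calculation places -0.25 e on C5 at the transition state of the substituted carbon at nitrogen path and -0.06 e on C6. The rival structure shows -0.26 e on C5 at the transition state of the substituted carbon at carbon path and -0.06 e on C6. For the two ends of the dipole, the two paths are about the same in the charge on C1 and the charge on N7, all at the transition state. As for position along the path, the transition state is early in both paths.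

The question of a gap comes next, with both barriers counted from the same separated molecules. The barrier in electronic energy above the separated molecules at ωB97M-V/def2-TZVP//B3LYP-D3(BJ)/def2-SVP in the gas phase of the substituted carbon at carbon path and that of the substituted carbon at nitrogen path lie 0.1 kcal/mol apart, which counts as about the same. The substituted carbon at nitrogen path and the substituted carbon at carbon path lie too close to name a winner.

For the two ring products, the reaction energy in electronic energy between the separate, relaxed molecules of the two sides at ωB97M-V/def2-TZVP//B3LYP-D3(BJ)/def2-SVP in the gas phase on the substituted carbon at nitrogen path, -58.7 kcal/mol, is lower than that on the substituted carbon at carbon path, -56.7 kcal/mol. Finally, for the level of the geometries, the barrier in electronic energy above the separated molecules at B3LYP-D3(BJ)/def2-SVP in the gas phase on the substituted carbon at nitrogen path, 13.2 kcal/mol, and that on the substituted carbon at carbon path, 13.3 kcal/mol, are about the same.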